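On seeing `c1[n+](c(Cl)ccc1C(Nc1ccccc1[O-])=O)[O-:5].[CH2:8]([Cl:3])C(=O)NC>>c1ccc(NC(c2c[n+]([O:5][CH2:8]C(=O)NC)c(Cl)cc2)=O)c(c1)[O-].[Cl-:3]`, the forecaster pictured O5 attacking C8 from the back side with chloride leaving. What happens here is a displacement of halide from an alkyl halide by an anion. In the substrate, O5 sits on the ring nitrogen, and the neighbouring ring carbon bears a chlorine. In the chloroacetamide, C8 carries Cl3 and is joined to the amide carbonyl carbon. In the product, O5 is bonded to C8 and Cl3 stands alone as chloride.

The forecaster expected the adjacent amide carbonyl to help at C8. It reasoned that O5 would be a weak nucleophile because the ring chlorine and the carboxamide group would make the ring electron-poor. The forecaster expected alkylation to give a high-energy alkoxypyridinium cation. The forecaster reasoned that the remote phenoxide would offset part of this. Its field should raise the donor ability of O5 and should stabilise the developing pyridinium. The anion should also bind the chloroacetamide by ion-dipole attraction. Against that, the departing chloride would enter a region of negative charge. Joining two molecules should also cost free energy. The forecaster judged that the barrier would follow from the balance of these effects. The forecaster concluded that the transition state would be late, with C8-Cl3 substantially stretched and O5-C8 forming.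

Energies and structures were obtained with OrbMol v2 (a neural network potential). The scale is gas-phase free energy (298 K and 1 atm, low modes treated after Grimme), from the separate molecules, if nothing else is said. The calculation yields a barrier that comes to 30.3 kcal/mol. The blind forecast of 23.0 kcal/mol for the barrier turned out 7.3 kcal/mol too low. For the two sides of the step, the computed figure is a reaction energy of 40.9 kcal/mol between the separated, relaxed molecules of the two sides. The path started from one starting conformer.

Next come the electrons and the changing bonds. Bond orders (Wiberg) and charges are those of GFN2-xTB. The substrate has given up charge at the transition state, and the chloroacetamide has taken up charge at the transition state. The saddle point shows O5-C8 with a bond order of 0.52 at the saddle point and C8-Cl3 with a bond order of 0.30.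

For the carbon-chlorine bond, the optimised structures have C8-Cl3 at 1.80 Å at the reactant end and C8-Cl3 at 2.47 Å in the transition state. The forecast of 2.27 Å for C8-Cl3 proved 0.20 Å too short. The carbon-oxygen bond appears with O5-C8 of length 1.48 Å at the end of the path and O5-C8 at 1.80 Å in the transition structure. The forecast of 1.92 Å for O5-C8 was 0.12 Å too long. The potential stands in for ωB97M-V/def2-TZVPD.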